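Which bonds have to be made and broken in `O=[S:9]1(=O)[CH2:8][CH:4]=[CH:1][C:2](c2ccccc2F)=[CH:10][CH2:7]1>>O=[S:9]=O.Fc1ccccc1/[C:2](=[CH:1]/[CH:4]=[CH2:8])[CH:10]=[CH2:7]`? You have two to break, C8-S9 and C7-S9.

As drawn, from left to right, this step is a cheletropic loss of sulfur dioxide from a 2,7-dihydrothiepine 1,1-dioxide to a hexa-1,3,5-triene whose middle double bond is cis along the chain.

What do you start from? You start from a seven-membered ring of one sulfur and six carbons. The sulfur, S9, carries two doubly bonded oxygens and has the methylene carbons C8 and C7 as its ring neighbours. Going round from C8, you meet C4, C1, C2 and C10 before you reach C7. The ring's two double bonds are C4-C1 and C2-C10. C4, C1 and C10 carry one hydrogen each, and C8 and C7 carry two each. C2 has no hydrogen: it bears a phenyl group with fluorine on the ring carbon next to the link to C2.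

What stands on the product side? There are two molecules. One is sulfur dioxide, `O=[S:9]=O`, made up of S9 and its two oxygens. The other is the open chain `[CH2:8]=[CH:4]/[CH:1]=[C:2](\[CH:10]=[CH2:7])c1ccccc1F`, with the six carbons in a row and C8 and C7 as its methylene ends.

Now take the carbon skeleton bond by bond. C8-C4 rises to a double bond. C1-C2 rises to a double bond. C10-C7 rises to a double bond. C4-C1 drops to a single bond, and C2-C10 drops to a single bond. Does a bond appear between atoms that were unbonded on the left? No, you will find none. Where is the fluorophenyl group on the right? You find it on C2, a carbon of the middle double bond, and C2 also carries the C10-C7 vinyl group.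

The energies are electronic, in the gas phase; both levels are run on one set of geometries, from B3LYP-D3(BJ)/def2-SVP; reaction energies are differences between the separate, relaxed molecules of the two sides. At B3LYP/def2-SVP this step's reaction energy is 5.1 kcal/mol; at B3LYP-D3(BJ)/def2-SVP it is 13.9 kcal/mol: a shift of +8.8 kcal/mol. Among the 137 steps counted for this class, the shift has a median of +8.9 kcal/mol, eight of ten from +8.4 kcal/mol to +9.9 kcal/mol; among those counted, this step lies inside that span. For a further step in this class, add 8.9 kcal/mol to its reaction energy at B3LYP/def2-SVP to estimate the one at B3LYP-D3(BJ)/def2-SVP; 1.0 kcal/mol is the margin, that span's farthest reach from its median; that margin is on the change of level alone. On this step: 5.1 kcal/mol plus 8.9 kcal/mol gives 14.0 kcal/mol; the calculation at B3LYP-D3(BJ)/def2-SVP has 13.9 kcal/mol; the difference, 0.1 kcal/mol, is inside the margin. With the geometries unchanged, a better level, ωB97M-V/def2-TZVP, gives this step a reaction energy of +21.6 kcal/mol.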